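`C[S:2][O:6][C@@H:8](c1cccc(Cl)c1)[C:4]#[CH:9]`

Look first at the ring of five reacting atoms at the saddle point, S2, O6, C8, C4 and C9, in this step: `C[S:2][O:6][C@@H:8](c1cccc(Cl)c1)[C:4]#[CH:9]>>C[S@:2]([CH:9]=[C:4]=[CH:8]c1cccc(Cl)c1)=[O:6]`. What can you read off the drawing? In the reactant, S2 carries a methyl group and is bonded to O6. O6 is bonded to C8, and C8 carries the chlorinated benzene ring and C4, which is triple-bonded to C9. In the product, S2 is bonded to C9, so C9-S2 forms and C8-O6 breaks. C4-C8 rises to a double bond, and O6-S2 rises to a double bond. C9-C4 is drawn triple on the left and double on the right. As drawn, from left to right, this step is a [2,3]-sigmatropic rearrangement of a propargylic sulfenate to an allenyl sulfoxide.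

Where does the geometry come from? The saddle point and the minima on both sides were optimised at B3LYP-D3(BJ)/def2-SVP, and every other level you meet here is a single point on those geometries. That leaves you with open questions. How high is the barrier at each level? How far does each number lie from the one at the geometry's own level?

The level is B3LYP-D3(BJ)/def2-SVP in the gas phase, the energies are given in electronic energy and a barrier is counted from the reactant at its lowest located minimum, unless something else is named. At the geometry's own level, the calculation places the saddle point at an 18.2 kcal/mol barrier above the reactant at its lowest located minimum, in electronic energy at B3LYP-D3(BJ)/def2-SVP in the gas phase. The first single point shows an 18.2 kcal/mol barrier above the reactant at its lowest located minimum, in electronic energy at B3LYP/def2-SVP//B3LYP-D3(BJ)/def2-SVP in the gas phase. The second stands at a 13.1 kcal/mol barrier above the reactant at its lowest located minimum, in electronic energy at B3LYP-D3(BJ)/def2-TZVP//B3LYP-D3(BJ)/def2-SVP in the gas phase. The third has a 15.2 kcal/mol barrier above the reactant at its lowest located minimum, in electronic energy at PBE0-D3(BJ)/def2-TZVP//B3LYP-D3(BJ)/def2-SVP in the gas phase. The fourth brings a 25.7 kcal/mol barrier above the reactant at its lowest located minimum, in electronic energy at ωB97X-D/def2-SVP//B3LYP-D3(BJ)/def2-SVP in the gas phase.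

Now turn to the other end of the path. How does the product stand against the reactant? The geometry's own level has a reaction energy that comes to 1.7 kcal/mol between the reactant and the product, each at its lowest located minimum, in electronic energy at B3LYP-D3(BJ)/def2-SVP in the gas phase. The first single point shows a reaction energy that comes to -0.2 kcal/mol between the reactant and the product, each at its lowest located minimum, in electronic energy at B3LYP/def2-SVP//B3LYP-D3(BJ)/def2-SVP in the gas phase. The second stands at a reaction energy that comes to -10.6 kcal/mol between the reactant and the product, each at its lowest located minimum, in electronic energy at B3LYP-D3(BJ)/def2-TZVP//B3LYP-D3(BJ)/def2-SVP in the gas phase. The third has a reaction energy that comes to -12.1 kcal/mol between the reactant and the product, each at its lowest located minimum, in electronic energy at PBE0-D3(BJ)/def2-TZVP//B3LYP-D3(BJ)/def2-SVP in the gas phase. The fourth brings a reaction energy that comes to 4.3 kcal/mol between the reactant and the product, each at its lowest located minimum, in electronic energy at ωB97X-D/def2-SVP//B3LYP-D3(BJ)/def2-SVP in the gas phase.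

Back to the barrier, then: what separates each level from the geometry's own? Take the dispersion term on its own: at B3LYP-D3(BJ)/def2-SVP, in electronic energy, the D3(BJ) dispersion term moves the barrier, counted from the reactant at its lowest located minimum, by 0.0 kcal/mol: the two values count as about the same. For the second single point, in electronic energy in the gas phase, the change from B3LYP-D3(BJ)/def2-SVP to B3LYP-D3(BJ)/def2-TZVP//B3LYP-D3(BJ)/def2-SVP lowers the barrier, counted from the reactant at its lowest located minimum, by 5.1 kcal/mol. For the third, in electronic energy in the gas phase, the change from B3LYP-D3(BJ)/def2-SVP to PBE0-D3(BJ)/def2-TZVP//B3LYP-D3(BJ)/def2-SVP lowers the barrier, counted from the reactant at its lowest located minimum, by 3.0 kcal/mol. And for the fourth, in electronic energy in the gas phase, the change from B3LYP-D3(BJ)/def2-SVP to ωB97X-D/def2-SVP//B3LYP-D3(BJ)/def2-SVP raises the barrier, counted from the reactant at its lowest located minimum, by 7.5 kcal/mol.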